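In `COCc1ccc[c:4]([N+:8]#[C-:3])c1` the benzene ring carries two groups in a meta relation: an isocyano group on C4 and a methoxymethyl group on the ring carbon two bonds away. The isocyano group is attached through N8, and C3 is its terminal atom. The product `COCc1ccc[c:4]([C:3]#[N:8])c1` is the isomeric nitrile, with a cyano group on C4 that is attached through C3 and has N8 as its terminal atom. As drawn, from left to right, this step is a rearrangement of an isocyanide to a nitrile.

Each side holds one molecule, and the two molecules contain the same atoms. Three atoms take part in the change: the ring carbon C4 and the two atoms of the side group, C3 and N8. The new bond on the product side is C4-C3, which joins the ring carbon to the atom that is terminal in the reactant. The bond that is gone is C4-N8, the link from the ring to the nitrogen. One bond forms and one breaks, and both of them end at C4. The reactant is drawn with formal charges on the two-atom unit, a positive charge on N8 and a negative charge on C3. The product is drawn with no formal charge on either atom. The two-atom unit is attached to C4 on each side, with its ends exchanged. C3 has one bonded partner in the reactant and two in the product, and N8 has two in the reactant and one in the product.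

For both reaction energies the reactant side's energy is taken off the product side's: a difference between the reactant and the product, each at its lowest located minimum; the class is one in which one molecule becomes another; the geometries, the harmonic frequencies and the energies all come from one level, B3LYP-D3(BJ)/def2-SVP in the gas phase; free energies are for ideal gases at 298.15 K, each species at 1 atm. In electronic energy the reaction energy is -19.2 kcal/mol, in free energy -18.9 kcal/mol: this step's correction comes to +0.3 kcal/mol. Taking every class together, over 14,077 computed steps in which one molecule becomes another, none larger than 26 non-hydrogen atoms, around a median of 0.0 kcal/mol, four in five of the corrections lie from -1.7 kcal/mol to +2.8 kcal/mol; without a class to go by, the estimate is the electronic reaction energy itself, give or take 2.8 kcal/mol. For the 192 steps counted in this class alone the correction has a median of +0.4 kcal/mol and spans +0.1 kcal/mol to +0.5 kcal/mol in four cases of five; the step told here stands inside that range. With the class known, add 0.4 kcal/mol to a further step's electronic reaction energy to get the one in free energy, with a margin of 0.3 kcal/mol, that range's farthest reach from its median; such a margin covers the correction alone and says nothing of how accurate either reaction energy is. On this step the coarser rule adds nothing: -19.2 kcal/mol against -18.9 kcal/mol computed, 0.3 kcal/mol apart, inside the coarser rule's margin of 2.8 kcal/mol. By the class's median, -19.2 kcal/mol plus 0.4 kcal/mol, the estimate for this step is -18.8 kcal/mol: a gap of 0.1 kcal/mol to the computed -18.9 kcal/mol, inside the class's margin of 0.3 kcal/mol; here the class's rule comes nearer.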